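What could the forecaster see? The two reactants, `[H]/[N:2]=[NH+:8]\[CH2-:9]` and `N[CH:7]=O`, and the product `N[C:7](=O)[NH:2][NH:8][CH3:9]`. It was told which bonds change. It saw no energy and no length from any calculation.

I read the drawings myself. C9 carries the formal negative charge, N8 the positive one. H7 sits on C7, the carbonyl carbon. In the product the former H7 sits on C9, and N2 is bonded to C7. So C9-H7 forms, N2-C7 forms, and C7-H7 breaks. The reacting atoms C9, N8, N2, C7 and H7 make a ring of five atoms at the transition state.

Now the forecast. The forecaster reasoned that N2 would act as the nucleophilic end and attack C7. It expected H7 to go over from C7 to C9 with its electron pair. The forecaster thought that the hydrogen would have to bridge two carbons not ideally placed in the small ring, and that this would make the barrier higher. The forecaster argued that the amino group on C7 would make that carbon a poorer electrophile, which should also work against the addition. The forecaster judged that the charged dipole would be high in energy and that the neutral product would hold stronger bonds. It reasoned that this driving force should bring the barrier down again. Weighing the two sides, it guessed a moderate barrier. It expected the hydrogen to sit roughly between its two carbons, with C7-H7 stretched. The forecaster pictured N2-C7 as still long. It expected a central transition state.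

The RGD1 data set reports no path followed from this saddle point at a DFT level; it assigned the saddle point to this reaction with a trained classifier. The saddle point and the energies are the set's: electronic energies at B3LYP-D3/TZVP in the gas phase, each side as the set optimised it, each molecule on its own. Ours, at B3LYP-D3(BJ)/def2-SVP on the set's geometries, are the bond orders (Wiberg, IAO basis) and the IAO charges.

I take geometry before energy. For the new nitrogen-carbon contact, the optimised saddle point has N2-C7 at 2.23 Å at the transition state. On that distance, the forecast of 1.75 Å for N2-C7 came out 0.48 Å too short. Next the bond that breaks. The same structure shows C7-H7 at 1.40 Å. The forecast of 1.25 Å for C7-H7 came out 0.15 Å too short, which counts as a hit. The hydrogen's other contact is C9-H7 at 1.38 Å.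

Now the bond orders. I find a C9-H7 bond order of 0.47 and a C7-H7 bond order of 0.46. For the two forming bonds, the bond order of N2-C7 at the transition state, 0.33, is smaller than that of C9-H7, 0.47. As shares of change: C9-H7 has made 50% of its change in bond order at the transition state, and N2-C7 has made 30% of its change in bond order. At the transition state, C9-H7 is further along than N2-C7. For the breaking bond, C7-H7 has made 49% of its change in bond order at the transition state. On average the three forming and breaking bonds stand at 43% of their change in bond order. Where the saddle point stands: the blind forecast that the transition state would be central holds: the saddle point is central.

Energies come at the end. The step has a -39.2 kcal/mol reaction energy. The way back faces a reverse barrier of 65.8 kcal/mol above the product. In the forward direction the calculation gives a barrier of 26.6 kcal/mol above the separate reactants. As for that height, the blind forecast of 26.0 kcal/mol for the barrier came out 0.6 kcal/mol too low, which counts as a hit.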